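Student: How close can somebody get to the transition state of this cycloaddition with nothing but the drawn structures?

The forecaster had the two structures, the list of bonds that change, the method and the medium. It had no energy, no length and no bond order from the calculation. To fix the names: partner A is `[CH2:1]=[CH:8][C:7](=[CH2:6])C`, which bears C1, C6, C7 and C8, and partner B is `O=C1C=CC(=O)[C:5](Cl)=[CH:4]1`, which bears C4 and C5. Written out with labels, the step is `C[C:7]([CH:8]=[CH2:1])=[CH2:6].O=C1C=CC(=O)[CH:4]=[C:5]1Cl>>C[C:7]1=[CH:8][CH2:1][C@@H:4]2C(=O)C=CC(=O)[C@:5]2(Cl)[CH2:6]1`.

What the drawings alone tell is this. In partner A the four carbons C1, C8, C7 and C6 run in a chain of two double bonds joined by a single one, and C7 bears the methyl group. In partner B the atoms C4 and C5 share a double bond of the ring; C4 bears a hydrogen, C5 bears the chlorine, and each is joined to a carbonyl carbon. C1-C4 forms and C6-C5 forms, so a new six-membered ring closes onto the old one. C1-C8 drops to a single bond, C7-C6 drops to a single bond, C4-C5 drops to a single bond, and C8-C7 rises to a double bond.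

From here the forecaster reasoned as follows. It reasoned that two carbonyl groups beside the reacting double bond, with the chlorine pulling as well, should keep the barrier low for a cycloaddition of this kind. The forecaster thought that the exo approach would sit a little above the lowest route. On the lengths, the forecaster argued that C4 should be the most electrophilic carbon and that C1 should be an unhindered methylene end. It expected C1-C4 to be the tighter contact at the saddle point. The forecaster judged that C5 would be slower to bond, since it carries the chlorine and would become a quaternary centre. It also thought that C6, next to the methyl-bearing carbon, should add to that, and it expected C6-C5 to be clearly the longer contact. Finally, the forecaster assumed a strongly exothermic step, since two sigma bonds would replace pi bonds, and it therefore expected an early saddle point.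

Now the calculation, beginning with geometry. The optimised saddle point is exo, its reacting atoms form a ring of six, and it has a single imaginary frequency of 440i cm-1. Between the methylene end of partner A and the hydrogen-bearing carbon of partner B it shows a C1-C4 distance of 2.19 Å at the transition state. The forecast of 2.15 Å for C1-C4 came out 0.04 Å too short, which counts as a hit. The other contact, at the chlorine-bearing carbon, comes out as a C6-C5 distance of 2.33 Å. For this second length, the forecast of 2.55 Å for C6-C5 came out 0.22 Å too long.

How far have the bonds come at that point? A word on the measure: the bond orders are of Wiberg's kind, in the IAO basis and the charges are IAO charges, at B3LYP-D3(BJ)/def2-SVP. By this count C1-C4 has covered 39% of the way to its product bond order at the transition state, and C6-C5 has covered 31% of the way to its product bond order. The calculation also reports a synchronicity of 0.89 at the transition state. Where the saddle point lies along the path: the blind forecast that the transition state would be early holds: this is an early transition state.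

Last, how high is it? As a convention, what follows is electronic energy at ωB97M-V/def2-TZVP on geometries from B3LYP-D3(BJ)/def2-SVP in the gas phase wherever nothing else is named, with each barrier counted from the separated molecules. On the geometry level itself the climb is a 10.1 kcal/mol barrier in electronic energy above the separated molecules at B3LYP-D3(BJ)/def2-SVP in the gas phase. The refined energy gives a 17.2 kcal/mol barrier in electronic energy above the separated molecules at ωB97M-V/def2-TZVP//B3LYP-D3(BJ)/def2-SVP in the gas phase. Against that number, the blind forecast of 15.0 kcal/mol for the barrier in electronic energy above the separated molecules at ωB97M-V/def2-TZVP//B3LYP-D3(BJ)/def2-SVP in the gas phase came out 2.2 kcal/mol too low.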